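I start with what is drawn. The reactant is `c1cc([CH2:2]/[CH:1]=[CH:6]\[CH:4]=[CH2:7])ccn1`. C2 is a methylene carbon. On one side it carries the pyridine ring, joined at the ring carbon opposite the nitrogen. On the other side it is joined to C1. From C1 a chain of four carbons runs on: C1, C6, C4, C7. C1 and C6 share a double bond, C4 and C7 share another, and C7 is the terminal methylene end. H2 sits on C2.

Now the product, `c1cc(/[CH:2]=[CH:1]\[CH:6]=[CH:4]/[CH3:7])ccn1`. H2 has left C2 and stands on C7, which is now a methyl group. I commit to the bookkeeping. H2-C2 breaks. H2-C7 forms. C2-C1 rises to a double bond. C1-C6 drops to a single bond. C6-C4 rises to a double bond. C4-C7 drops to a single bond. One hydrogen goes from one end of a five-carbon chain to the other end, and the two double bonds each move along by one position. In the product the diene begins at C2, the carbon that bears the pyridine ring. Nothing else in the molecule changes as drawn.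

The saddle point and the minima on both sides were optimised at B3LYP-D3(BJ)/def2-SVP. All other levels are single points on those structures. Before any energy I fix my convention: unless something else is named, an energy here is an electronic energy at B3LYP-D3(BJ)/def2-SVP in the gas phase, and a barrier is counted from the reactant at its lowest located minimum.

How high is the barrier for this hydrogen transfer? The optimisation level answers with a barrier in electronic energy above the reactant at its lowest located minimum at B3LYP-D3(BJ)/def2-SVP in the gas phase that comes to 33.1 kcal/mol. What does the step return once the former H2 is on C7? I find a -4.4 kcal/mol reaction energy in electronic energy between the separate, relaxed molecules of the two sides at B3LYP-D3(BJ)/def2-SVP in the gas phase.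

What do the other levels say of this same saddle point? I take them by name. The plain variant with the other double-zeta basis comes next: going from B3LYP-D3(BJ)/def2-SVP to B3LYP/6-31G(d)//B3LYP-D3(BJ)/def2-SVP, in electronic energy in the gas phase, raises the barrier, counted from the reactant at its lowest located minimum, by 3.8 kcal/mol. Its barrier stands as a barrier in electronic energy above the reactant at its lowest located minimum at B3LYP/6-31G(d)//B3LYP-D3(BJ)/def2-SVP in the gas phase that comes to 37.0 kcal/mol. For the two sides it has a -5.0 kcal/mol reaction energy in electronic energy between the separate, relaxed molecules of the two sides at B3LYP/6-31G(d)//B3LYP-D3(BJ)/def2-SVP in the gas phase.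

Next I keep the name of the geometry's own level and change the basis set. Here going from B3LYP-D3(BJ)/def2-SVP to B3LYP-D3(BJ)/def2-TZVP//B3LYP-D3(BJ)/def2-SVP, in electronic energy in the gas phase, raises the barrier, counted from the reactant at its lowest located minimum, by 1.7 kcal/mol. That is a barrier in electronic energy above the reactant at its lowest located minimum at B3LYP-D3(BJ)/def2-TZVP//B3LYP-D3(BJ)/def2-SVP in the gas phase that comes to 34.8 kcal/mol. The two sides are separated by a -4.0 kcal/mol reaction energy in electronic energy between the separate, relaxed molecules of the two sides at B3LYP-D3(BJ)/def2-TZVP//B3LYP-D3(BJ)/def2-SVP in the gas phase.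

Then the next name on that same basis set. Now going from B3LYP-D3(BJ)/def2-SVP to PBE0-D3(BJ)/def2-TZVP//B3LYP-D3(BJ)/def2-SVP, in electronic energy in the gas phase, moves the barrier, counted from the reactant at its lowest located minimum, by 0.7 kcal/mol, which counts as about the same. On the same geometries I note a barrier in electronic energy above the reactant at its lowest located minimum at PBE0-D3(BJ)/def2-TZVP//B3LYP-D3(BJ)/def2-SVP in the gas phase that comes to 32.4 kcal/mol, and beside it a -4.0 kcal/mol reaction energy in electronic energy between the separate, relaxed molecules of the two sides at PBE0-D3(BJ)/def2-TZVP//B3LYP-D3(BJ)/def2-SVP in the gas phase.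

One level is left. For it, going from B3LYP-D3(BJ)/def2-SVP to ωB97X-D/def2-SVP//B3LYP-D3(BJ)/def2-SVP, in electronic energy in the gas phase, raises the barrier, counted from the reactant at its lowest located minimum, by 2.3 kcal/mol. Its reaction energy enters as a -3.2 kcal/mol reaction energy in electronic energy between the separate, relaxed molecules of the two sides at ωB97X-D/def2-SVP//B3LYP-D3(BJ)/def2-SVP in the gas phase.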